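In `CC(C)(C)[C@:5]1(F)[CH:1]=[CH:3][C:8]1=O>>CC(C)(C)/[C:5](F)=[CH:1]/[CH:3]=[C:8]=O`, C5 bears a fluorine and a tert-butyl group, its neighbour C8 bears the carbonyl oxygen, and C1 and C3, each with one hydrogen, share the double bond on the left. The left-hand molecule is a four-membered ring, and the right-hand one has no ring. C8-C5 breaks, C8-C3 rises to a double bond, C1-C5 rises to a double bond, and C3-C1 drops to a single bond. The step drawn here, read from left to right, is an electrocyclic ring opening of a cyclobutenone to a vinylketene.

How high is the climb to the saddle point? The setting, unless another is named: electronic energy, ωB97M-V/def2-TZVP//B3LYP-D3(BJ)/def2-SVP, the gas phase, with a barrier measured from the reactant at its lowest located minimum. The calculation finds a 37.9 kcal/mol barrier above the reactant at its lowest located minimum, in electronic energy at ωB97M-V/def2-TZVP//B3LYP-D3(BJ)/def2-SVP in the gas phase.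

What becomes of that figure when the vibrations of the molecule enter the count? With zero-point energy, the climb stands at a 36.0 kcal/mol barrier above the reactant at its lowest located minimum, in electronic energy with zero-point energy at ωB97M-V/def2-TZVP//B3LYP-D3(BJ)/def2-SVP in the gas phase.

And with the heat terms? The enthalpy of activation is the difference in enthalpy between the saddle point and the reactant. For this step, the calculated value is a 36.2 kcal/mol barrier above the reactant at its lowest located minimum, in enthalpy at ωB97M-V/def2-TZVP//B3LYP-D3(BJ)/def2-SVP in the gas phase.

What does free energy make of the climb? The harmonic treatment yields a 35.5 kcal/mol barrier above the reactant at its lowest located minimum, in free energy (harmonic, 1 atm) at ωB97M-V/def2-TZVP//B3LYP-D3(BJ)/def2-SVP in the gas phase. With the low modes handled separately, the value is a 35.8 kcal/mol barrier above the reactant at its lowest located minimum, in free energy (low modes after Grimme, 1 atm) at ωB97M-V/def2-TZVP//B3LYP-D3(BJ)/def2-SVP in the gas phase.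

Does the standard state alter these figures? The harmonic count on the molar scale comes to a 35.5 kcal/mol barrier above the reactant at its lowest located minimum, in free energy (harmonic, 1 M) at ωB97M-V/def2-TZVP//B3LYP-D3(BJ)/def2-SVP in the gas phase. The treatment of low modes on that scale comes to a 35.8 kcal/mol barrier above the reactant at its lowest located minimum, in free energy (low modes after Grimme, 1 M) at ωB97M-V/def2-TZVP//B3LYP-D3(BJ)/def2-SVP in the gas phase.

From where is the climb counted? The drawing starts from one molecule, with no second partner and no complex of two partners. The end of the path offers a zero of its own, and from it the computed climb is a 37.9 kcal/mol barrier above the minimum at the reactant end of the path, in electronic energy at ωB97M-V/def2-TZVP//B3LYP-D3(BJ)/def2-SVP in the gas phase.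

Where does the step lead?

The step has a reaction energy of -4.1 kcal/mol between the minima at the two ends of the path, in electronic energy at ωB97M-V/def2-TZVP//B3LYP-D3(BJ)/def2-SVP in the gas phase. The path shows a reaction energy of -8.2 kcal/mol between the minima at the two ends of the path, in electronic energy at B3LYP-D3(BJ)/def2-SVP in the gas phase.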